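I start with what the forecaster could see: the structures, the bonds that change, the level and the medium. It could see no number of the calculation. I take the same seat and read the drawing. The step as drawn is `CN(C)[C:3](=[CH2:4])[CH2:9][Se@:2](C)=[O:6]>>CN(C)[C:3]([CH2:4][O:6][Se:2]C)=[CH2:9]`.

The step drawn here, read from left to right, is a [2,3]-sigmatropic rearrangement of an allylic sulfoxide or selenoxide (the Mislow-Evans type).

Now the atoms. Se2 carries O6, a methyl group and C9. C9 is a methylene joined to C3. C3 bears the dimethylamino group and a double bond to C4, a methylene end. On the right side, O6 is bonded to C4 and to Se2, and Se2 still bears its methyl group. C4-O6 forms. C9-Se2 breaks. In the drawing, C3-C9 rises to a double bond. C4-C3 drops to a single bond. Se2-O6 drops to a single bond. At the transition state the reacting atoms form a ring of five: Se2, O6, C4, C3 and C9.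

What would somebody with only this drawing say? I follow the forecaster one item at a time.

The barrier comes first. The forecaster reasoned that the dimethylamino group on C3 would push electron density onto C4. It expected C4 to turn more nucleophilic toward the selenoxide oxygen, but it was probably mistaken to treat that oxygen as an electrophile, since the oxygen is the nucleophilic end of a selenoxide. It expected that push to lower the barrier against a plain allyl selenoxide. It reasoned that the product would keep the conjugation between the nitrogen lone pair and the new C3-C9 double bond. Its figure for the barrier should carry that supposed help.

Then the lengths. The forecaster expected C4-O6 to be quite long at the transition state. It reasoned that oxygen would approach a carbon still held in its double bond. It reasoned that the selenium-oxygen bond would keep much of its character. The forecaster expected C9-Se2 to be stretched but not severed.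

Then the look of the transition state. The forecaster reasoned that the step would release energy, with a weak carbon-selenium bond replaced by a stronger carbon-oxygen bond. The forecaster concluded that the transition state would be early.

Now I go to the calculation, geometry before energy.

The saddle point comes with a single imaginary frequency of 284i cm-1. In that motion, C4-O6 makes up 78% of the stretching of the two forming and breaking bonds in the imaginary mode, and C9-Se2 makes up 22% of the stretching of the two forming and breaking bonds in the imaginary mode.

I take the new bond. The carbon-oxygen bond of the product settles at a C4-O6 distance of 1.42 Å at the product end of the path. The optimised saddle point has a C4-O6 distance of 2.09 Å at the transition state. The forecast of 2.05 Å for C4-O6 was 0.04 Å too short, which counts as a hit.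

Now the bond that goes. It starts from a C9-Se2 distance of 2.05 Å at the reactant end of the path. The saddle point stretches it to a C9-Se2 distance of 2.58 Å at the transition state. For this stretched bond, the forecast of 2.35 Å for C9-Se2 was 0.23 Å too short.

Lengths alone will not do for me. I want a second measure. The bond orders are of Wiberg's kind, in the IAO basis and the charges are IAO charges, at B3LYP-D3(BJ)/def2-SVP.

At the saddle point I read a bond order of 0.34 for C4-O6 at the transition state and a bond order of 0.36 for C9-Se2. Around the ring I read a bond order of 1.40 for C3-C9, a bond order of 1.43 for C4-C3 and a bond order of 1.16 for Se2-O6. Along the path the bonds change in one stage.

I convert those orders into progress. C4-O6 stands at 34% of its change in bond order at the transition state. C9-Se2 stands at 53% of its change in bond order. C9-Se2 is further along than C4-O6 at the transition state. The two forming and breaking bonds have made 44% of their change in bond order on average at the transition state, and the calculation adds a synchronicity of 0.78 at the transition state. The blind forecast that the transition state would be early does not hold: the transition state is central.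

Two atoms of the ring still deserve a look. I set Se2 with a charge of 1.07 e at the reactant end of the path beside Se2 with a charge of 0.71 e at the transition state. For the oxygen I set O6 with a charge of -0.86 e at the reactant end of the path beside O6 with a charge of -0.71 e at the transition state.

Now I commit to the energies. Barriers are counted from the reactant at its lowest located minimum; unless something else is named they are given in electronic energy, in the gas phase, at ωB97M-V/def2-TZVP//B3LYP-D3(BJ)/def2-SVP.

The two ends of the step come first. The calculation puts them at a -14.8 kcal/mol reaction energy in electronic energy between the separate, relaxed molecules of the two sides at ωB97M-V/def2-TZVP//B3LYP-D3(BJ)/def2-SVP in the gas phase.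

Next I add a medium. Going from the gas phase to the SMD (solvation model based on density) continuum model of acetonitrile at B3LYP-D3(BJ)/def2-SVP, in electronic energy, raises the barrier, counted from the reactant at its lowest located minimum, by 4.0 kcal/mol. Going from the gas phase to the SMD (solvation model based on density) continuum model of toluene at B3LYP-D3(BJ)/def2-SVP, in electronic energy, raises the barrier, counted from the reactant at its lowest located minimum, by 1.8 kcal/mol.

Back to the isolated molecule, and to the climb itself. On the geometries optimised at B3LYP-D3(BJ)/def2-SVP, the saddle point's and those of the minima on both sides, the barrier in electronic energy above the reactant at its lowest located minimum in the gas phase comes to 13.0 kcal/mol at B3LYP-D3(BJ)/def2-SVP, 16.3 kcal/mol at B3LYP-D3(BJ)/def2-TZVP, 18.1 kcal/mol at M06-2X/6-31G(d), 19.8 kcal/mol at PBE0-D3(BJ)/def2-TZVP and 22.3 kcal/mol at ωB97M-V/def2-TZVP. The blind forecast of 14.0 kcal/mol for the barrier in electronic energy above the reactant at its lowest located minimum at ωB97M-V/def2-TZVP//B3LYP-D3(BJ)/def2-SVP in the gas phase was 8.3 kcal/mol too low.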